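Let us put on the board what the forecaster saw: `O=[C:4]1[CH:7]=[C:3](C(F)(F)F)[C@@H:8]1C(F)F>>O=[C:4]=[CH:7]/[C:3](C(F)(F)F)=[CH:8]\C(F)F`. The forecaster thought at once of the single bond between the carbonyl carbon C4 and the saturated ring carbon C8. As drawn, from left to right, this step is an electrocyclic ring opening of a cyclobutenone to a vinylketene.

We read the drawing slowly. The reactant is a four-membered ring. Its atoms run C4, C7, C3, C8 and back to C4. C4 carries the carbonyl oxygen, C3 carries the trifluoromethyl group, and C8 carries the difluoromethyl group and one hydrogen. Going across the arrow, C4-C8 breaks. C4-C7 rises to a double bond, C3-C8 rises to a double bond, and C7-C3 drops to a single bond. We can see from the drawn product that C4 ends up as the central carbon of a ketene, with the oxygen on one side and C7 on the other. One convention for the board: by bond order is meant the Wiberg bond order in the IAO basis, by charge the IAO charge.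

What would the barrier be? The forecaster reasoned that the cost would come from twisting the substituents on C8 out of the ring plane while the ring bond stretched, but it mistook the direction: they start above and below that plane and turn toward it. The forecaster pictured the difluoromethyl group turning inward toward the ketene carbon. It reasoned that the low-lying carbon-fluorine antibonding orbitals could interact with the breaking bond, but that the inward turn would still cost something. The trifluoromethyl group on C3 was thought to be mostly a spectator. The forecaster concluded that the barrier would sit a little above that of a bare cyclobutenone.

What would the breaking bond look like at the top of the climb? The forecaster pictured C4-C8 stretched well past a normal single bond but not yet broken. It judged that this bond would be partly broken and that the double-bond character at C3-C8 would be only partly developed. The forecaster concluded that the transition state would be central, like neither reactant nor product.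

Now we go to the calculation. Barriers are counted from the minimum at the reactant end of the path; unless something else is named they are given in free energy (harmonic, 1 M), in the gas phase, at B3LYP-D3(BJ)/def2-SVP. The path runs in one stage, and its saddle point carries a single imaginary frequency of 521i cm-1.

How high is the climb? The calculation gives a barrier in free energy (harmonic, 1 M) above the minimum at the reactant end of the path at B3LYP-D3(BJ)/def2-SVP in the gas phase that comes to 24.5 kcal/mol. The blind forecast of 29.0 kcal/mol for the barrier in free energy (harmonic, 1 M) above the minimum at the reactant end of the path at B3LYP-D3(BJ)/def2-SVP in the gas phase lies 4.5 kcal/mol over the calculated value.

And between the two ends of the path? Here we have a reaction energy of -6.7 kcal/mol in free energy (harmonic, 1 M) between the minima at the two ends of the path at B3LYP-D3(BJ)/def2-SVP in the gas phase.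

Let us go back to the bond that breaks. The optimised structures have a C4-C8 distance of 1.57 Å at the reactant end of the path and a C4-C8 distance of 2.18 Å at the transition state. On this distance, the forecast of 2.12 Å for C4-C8 is 0.06 Å shorter than the calculated value and counts as a hit.

What about the two atoms of that bond? The carbonyl carbon shows 0.39 e on C4 at the reactant end of the path and 0.43 e on C4 at the transition state. The other end of the bond shows -0.20 e on C8 at the reactant end of the path and -0.28 e on C8 at the transition state.

Next we write the bond orders at the saddle point on the board. The ring bond stands at a C4-C8 bond order of 0.37, and C4-C8 stands at 62% of its change in bond order. Around it the remaining framework has a C4-C7 bond order of 1.31, a C3-C8 bond order of 1.31 and a C7-C3 bond order of 1.44.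

Where on the path does this saddle point stand? The blind forecast that the transition state would be central does not hold: this is a late transition state.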